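The question is what happens to the atoms and bonds in the step `COC[C:6]1=[C:11](C)[C@H:2]2[N:7]=[N:5][C@:8]1(C)[N:10]=[N:9]2>>COC[c:6]1[c:8](C)[n:5][n:7][cH:2][c:11]1C.[N:9]#[N:10]`. The step drawn here, read from left to right, is a retro-Diels-Alder loss of dinitrogen from the bicyclic adduct of an azine and an alkyne. C8 carries a methyl group and C2 carries one hydrogen atom. These two carbons are the bridgeheads of the bicyclic reactant `COC[C:6]1=[C:11](C)[C@H:2]2[N:7]=[N:5][C@:8]1(C)[N:10]=[N:9]2`, and three bridges of two atoms each join them: C6 and C11, N5 and N7, N10 and N9. C8 is bonded to C6, N5 and N10, while C2 is bonded to C11, N7 and N9. Next to the bridgeheads, C6 carries a methoxymethyl group and C11 carries a methyl group. All three bridges are drawn as double bonds. Two bonds break: C8-N10 and N9-C2. The product side holds no bond between atoms that are unbonded in the reactant. N9 and N10 make up the product `[N:9]#[N:10]`, dinitrogen, with N10-N9 drawn as a triple bond. The other product, `COC[c:6]1[c:8](C)[n:5][n:7][cH:2][c:11]1C`, is a pyridazine, a six-membered ring with two adjacent nitrogen atoms. C8-N5, C8-C6, C2-N7 and C2-C11, drawn single in the reactant, gain double-bond character in this ring. N7-N5 and C6-C11, drawn double in the reactant, take the same ring form.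

The geometries come from B3LYP-D3(BJ)/def2-SVP and stay the same at both levels; all energies are electronic energies in the gas phase; each reaction energy is taken between the separate, relaxed molecules of the two sides. From M06-2X/def2-TZVP to ωB97M-V/def2-TZVP this step's reaction energy goes from -61.7 kcal/mol to -59.6 kcal/mol; the shift is +2.1 kcal/mol. Over 54 counted steps of this class, the same change of level shifts the reaction energy by +2.0 kcal/mol in the median, by +1.7 kcal/mol to +2.2 kcal/mol in eight of ten; among those counted, this step lies inside that span. Given a further step of the class, add 2.0 kcal/mol to its reaction energy at M06-2X/def2-TZVP to estimate the one at ωB97M-V/def2-TZVP; 0.3 kcal/mol is the margin (how far that span reaches from its median); the margin tells how well the one level can stand in for the other in this class, not how accurate either is. Worked on this step, -61.7 kcal/mol plus 2.0 kcal/mol makes -59.7 kcal/mol; the value computed at ωB97M-V/def2-TZVP is -59.6 kcal/mol; the difference, 0.1 kcal/mol, is inside the margin; if the 2.0 kcal/mol is left out, the gap comes to 2.1 kcal/mol.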